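`COc1ccccc1[C@:4]1(C)[CH2:8][C:7](=O)[O:2]1`

C4 of the beta-lactone carries a methyl group and an aryl ring with a methoxy group on the carbon next to the point of attachment, and its neighbour C8 is a methylene carbon: `COc1ccccc1[C@:4]1(C)[CH2:8][C:7](=O)[O:2]1>>COc1ccccc1[C:4](C)=[O:2].O=[C:7]=[CH2:8]`. As drawn, from left to right, this step is a [2+2] cycloreversion of a beta-lactone to a ketene and a carbonyl compound. The reactant `COc1ccccc1[C@:4]1(C)[CH2:8][C:7](=O)[O:2]1` has a four-membered ring made of C4, C8, C7 and O2. C7 is the lactone carbonyl carbon, with its own oxygen outside the ring, and O2 is the ring oxygen, bonded to C4 and C7. C4 has four different groups on it: O2, C8, the methyl group and the aryl ring. The drawing fixes the configuration there, and C4 of the ketone is no stereocentre. The C8-C4 bond breaks and the O2-C7 bond breaks; these two ring bonds share no atom. C4-O2 rises to a double bond. Those two atoms are the carbonyl group of the aryl methyl ketone `COc1ccccc1C(C)=O`. C8-C7 also rises to a double bond. With the carbonyl oxygen on C7, those two atoms make up the ketene `C=C=O`. Every structure stays as optimised in the gas phase; a solvent model changes the energy alone; every barrier is taken from the reactant at its lowest located minimum; all barriers rest on electronic energies from B3LYP-D3(BJ)/def2-SVP. This step has a barrier of 47.6 kcal/mol in a conductor-like polarizable continuum model of acetonitrile and one of 48.2 kcal/mol in the SMD (solvation model based on density) continuum model of acetonitrile; the shift with the change of model is +0.6 kcal/mol. In the class as counted, 167 steps, the shift of the barrier has +0.5 kcal/mol as its median and +0.3 kcal/mol to +0.8 kcal/mol as the span of eight in ten; this step, itself counted, lies within that span. With a further step of the class in view, add 0.5 kcal/mol to the value in the conductor-like model of acetonitrile, and the result estimates that step's barrier in the SMD model of acetonitrile; the margin that goes with the estimate is 0.3 kcal/mol, the farthest that the span runs from its median; the margin tells how well the one model's barrier can stand in for the other's, nothing on either model's accuracy; the margin of this class is larger than half of its median shift (0.3 kcal/mol against 0.5 kcal/mol): in eight of ten counted steps the barrier shifts the same way, by +0.3 kcal/mol at one end and +0.8 kcal/mol at the other. Worked through for this step, 47.6 kcal/mol plus 0.5 kcal/mol equals 48.1 kcal/mol, and the calculation in the SMD model of acetonitrile has 48.2 kcal/mol; the two lie 0.1 kcal/mol apart, inside the margin; with nothing added the gap would be 0.6 kcal/mol.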